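`CCC[CH2:2][S:8][S@@:7](C)=[O:4]`

A propyl chain sits on C2, which also bears two hydrogens, H2 among them, and is bonded to S8. S8 is bonded to S7, and S7 carries a methyl group and a double bond to O4. The step as drawn: `CCC[CH2:2][S:8][S@@:7](C)=[O:4]>>CCC[CH:2]=[S:8].C[S:7][OH:4]`. The step drawn here, read from left to right, is a syn elimination of a thiosulfinate over five centres, giving a thiocarbonyl compound and a sulfenic acid. At the saddle point the reacting atoms C2, H2, O4, S7 and S8 form a ring of five atoms. H2 passes from C2 to O4: the C2-H2 bond breaks and the H2-O4 bond forms. The S8-S7 bond breaks, which parts the molecule in two. C2-S8 rises to a double bond, leaving C2 with the propyl chain and one hydrogen in `CCC[CH:2]=[S:8]`. S7-O4 drops to a single bond, and O4 now bears the former H2 in `CSO`. Both barriers are electronic energies in the gas phase, counted from the reactant at its lowest located minimum, on geometries from B3LYP-D3(BJ)/def2-SVP. +1.8 kcal/mol: by so much this step's barrier moves from M06-2X/def2-TZVP, 25.8 kcal/mol, to ωB97M-V/def2-TZVP, 27.6 kcal/mol. The median move among 96 steps of its class computed alike is +2.1 kcal/mol; between +1.8 kcal/mol and +2.2 kcal/mol fall eight of ten moves: this step lies at the lower edge of that span. The barrier at M06-2X/def2-TZVP with the class's median added came within 0.3 kcal/mol of the barrier at ωB97M-V/def2-TZVP in eight of ten or more of these steps: allow for as much on a next step of the class. On this step itself the barrier at M06-2X/def2-TZVP lies 1.8 kcal/mol from the one at ωB97M-V/def2-TZVP; the median added brings it to 27.9 kcal/mol, 0.3 kcal/mol away: within the allowance. This step belongs to the 96 steps counted.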